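Take out your pencils, everyone, and look at this reaction: `C=CC[N+:3](=[CH2:9])[O-:7].c1ccc([C:5]#[CH:2])nc1>>C=CC[N:3]1[CH2:9][CH:2]=[C:5](c2ccccn2)[O:7]1`. What sits on the reacting atoms? In the left-hand molecule, N3 carries an allyl group, the oxygen O7 and a double bond to the methylene carbon C9. N3 bears a formal plus charge and O7 a formal minus charge, so you are looking at a nitrone, `C=CC[N+](=C)[O-]`. In its partner, `[CH:2]#[C:5]c1ccccn1`, the triple bond C2-C5 has a hydrogen on C2, and C5 carries a pyridine ring, joined through the ring carbon next to the ring nitrogen. One alkyne carbon has a hydrogen and the other has a ring, so the two ends differ.

Which atoms meet? Read the product, `C=CC[N:3]1[CH2:9][CH:2]=[C:5](c2ccccn2)[O:7]1`. C9 is now bonded to C2, and O7 is bonded to C5, the carbon with the pyridine ring. Two bonds form, then: C9-C2 and O7-C5. What happens to the old multiple bonds? C9-N3 drops to a single bond, and C2-C5, a triple bond on the left, is drawn double in the product. The formal charges on N3 and O7 are gone, and N3-O7 is drawn as a single bond on both sides. Where does the allyl group go? It stays on N3 with its own double bond as drawn, and the pyridine ring stays on C5. The product has a five-membered ring, running N3, C9, C2, C5, O7 and back to N3.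

At the saddle point of this step, the reacting atoms form a ring of five atoms. How high is the barrier to reach it?

Energies are electronic, at B3LYP-D3(BJ)/def2-SVP; the barrier is counted from the complex of the two partners; each number in a solvent rests on single points at the gas-phase geometries and is set against the gas phase; 0.5 kcal/mol or less counts as about the same. For this step the calculation arrives at a barrier of 11.3 kcal/mol in the gas phase. The conductor-like model raises the barrier by 1.1 kcal/mol in acetonitrile and raises it by 0.6 kcal/mol in toluene. SMD raises the barrier by 0.6 kcal/mol in acetonitrile and raises it by 0.2 kcal/mol in toluene: the second counts as about the same as in the gas phase. For each solvent the two continuum models, the conductor-like one and SMD, give barriers within 0.5 kcal/mol of each other. By charge is meant the IAO charge. The labelled atoms are N3 and O7 of the nitrone, its methylene carbon C9, and the alkyne carbons C2 and C5: at them C9-C2 and O7-C5 form, C9-N3 drops to a single bond, and C2-C5 goes from a triple to a double bond. Signs aside, the labelled atoms bear 0.23 e less charge at the transition state than at the reactant end of the path. Take 100 steps computed alike whose labelled atoms bear over 0.10 e less charge, signs aside, at the transition state: acetonitrile in the conductor-like model lowers the barrier in 30 of them, leaves it about the same in 35 and raises it in 35; this step is among the 35 with the higher barrier; in SMD acetonitrile raises this step's barrier.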